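A: Take `CO[Si](OC)(OC)[C@H:7]1[CH:3]=[CH:8][CH2:2]1>>CO[Si](OC)(OC)/[CH:7]=[CH:3]\[CH:8]=[CH2:2]`. C7 bears the trimethoxysilyl group and one hydrogen, C3 and C8 next along carry one hydrogen each, and C2 is a methylene carbon.

B: What ring is that on the left?

A: A four-membered carbon ring with one double bond, so a cyclobutene. C3 and C8 share the double bond, and C7 and C2 are the two saturated ring carbons, bonded directly to each other.

B: And on the right?

A: An open chain, a diene. It runs C7, C3, C8, C2, with the silyl group at the C7 end and a methylene end at C2.

B: So which link has to go?

A: C7-C2 breaks. Those two atoms are joined on the left and stand at opposite ends of the chain on the right. No new bond forms between separate atoms in this reaction.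

B: What happens to the three bonds that remain between those carbons?

A: C7-C3 rises to a double bond. C8-C2 rises to a double bond as well. C3-C8 drops to a single bond.

B: Does the silyl group change in any way?

A: As drawn, its three methoxy groups and its bond to C7 stay as they are. C7 is a stereocentre on the left. On the right, the silyl group and C8 stand cis across the new double bond at C7.

B: How high is the saddle point between the two structures?

A: No structure was relaxed in a solvent: each number there rests on single points at the gas-phase geometries and is set against the gas phase; energies are electronic, at B3LYP-D3(BJ)/def2-SVP, the barrier counted from the minimum at the reactant end of the path; 0.5 kcal/mol or less counts as about the same. For this ring opening the calculation finds a barrier of 29.8 kcal/mol in the gas phase.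

B: The silyl group stands on C7, one of the two ends of the breaking bond.

A: With the conductor-like model, acetonitrile leaves the barrier unchanged to the tenth of a kcal/mol; toluene leaves it unchanged to the tenth of a kcal/mol: both count as about the same as in the gas phase.

B: With SMD, acetonitrile raises the barrier by 0.5 kcal/mol; toluene raises it by 0.5 kcal/mol: both count as about the same as in the gas phase.

A: For each solvent the two continuum models, the conductor-like one and SMD, give barriers within 0.5 kcal/mol of each other.

B: By charge is meant the IAO charge.

A: The labelled atoms are, as drawn, the ring carbons C7, C3, C8 and C2: C7-C2 breaks, C7-C3 and C8-C2 rise to double bonds, and C3-C8 drops to a single bond. At the transition state the labelled atoms bear about as much charge, signs aside, as at the reactant end of the path. In every 100 steps computed alike whose labelled atoms bear about as much charge, signs aside, at the transition state, acetonitrile in the conductor-like model lowers the barrier in 51, raises it in 16 and leaves it about the same in 33: this step belongs to the 33 with about the same barrier; in SMD acetonitrile leaves this step's barrier about the same.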